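`C[C@@:3]1(C(F)(F)F)[CH2:2][C:5](=O)[O:7]1`

Two bonds have to be broken, and none has to be made between atoms that start apart: C2-C5 breaks, C3-O7 breaks, C2-C3 rises to a double bond, and O7-C5 rises to a double bond. The whole change, with labels on the reacting atoms, is `C[C@@:3]1(C(F)(F)F)[CH2:2][C:5](=O)[O:7]1>>C[C:3](C(F)(F)F)=[CH2:2].O=[C:5]=[O:7]`. The reactant, `C[C@@]1(C(F)(F)F)CC(=O)O1`, is a cyclic ester with a four-membered ring, and that ring holds three carbon atoms and one oxygen atom. Its labelled form is `C[C@@:3]1(C(F)(F)F)[CH2:2][C:5](=O)[O:7]1`. Read around the ring, the quaternary carbon C3 is bonded to the methylene carbon C2, C2 to the carbonyl carbon C5, C5 to the ring oxygen O7, and O7 back to C3. Outside the ring, C3 carries a methyl group and a trifluoromethyl group, and as drawn it is a stereocentre. C2 carries two hydrogen atoms and no other group. C5 carries the carbonyl oxygen, which has no label in the drawing. O7 carries nothing beyond its two ring neighbours.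

The products are two separate molecules. One is the alkene `C=C(C)C(F)(F)F`, labelled `C[C:3](C(F)(F)F)=[CH2:2]`, with C2 as its methylene end and C3 as its other alkene carbon. The methyl group and the trifluoromethyl group both remain on C3, so they end up on the same alkene carbon, and the stereocentre is gone. The other product is carbon dioxide, `O=C=O`, labelled `O=[C:5]=[O:7]`, with C5 as its central carbon and with O7 and the carbonyl oxygen as its two oxygen atoms.

This reaction's class has a card, which rests on 30 reactions of our own computing; each is, as drawn, a loss of carbon dioxide from a beta-lactone ([2+2] cycloreversion to an alkene), and has a path that joins its two ends; all of them start from a 4,4-disubstituted beta-lactone, and vary in the group on the ring carbon of the beta-lactone that bears the ring oxygen and a methyl group. A barrier counts from the minimum at the reactant end of the path; all energies are electronic, at ωB97M-V/def2-TZVP//B3LYP-D3(BJ)/def2-SVP in the gas phase. Eight of ten barriers of the card lie between 36.6 kcal/mol and 41.0 kcal/mol; the median is 38.9 kcal/mol. The card's test on itself: each member is left out in turn and given the median of the others; the mean absolute error is 1.5 kcal/mol, and 70% of the estimates lie within two kcal/mol. For this reaction the estimate, the median of the other members, is 38.9 kcal/mol. Its calculated barrier is 45.3 kcal/mol. Among the card's barriers this one lies over the upper end of the span that holds eight of ten. The estimate came out 6.4 kcal/mol too low, a miss larger than the card's mean error of 1.5 kcal/mol. At the saddle point, for C2-C5 eight of ten of the card's reactions have 1.69 Å to 1.76 Å, the card estimates 1.73 Å, and the calculation gives 1.82 Å; for C3-O7 eight of ten of the card's reactions have 2.18 Å to 2.29 Å, the card estimates 2.23 Å, and the calculation gives 2.12 Å. By how far its bonds have changed, this is a late transition state.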